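Start with what hangs on the reacting atoms. `C=[CH:4][N:7](C)O` has three groups on one nitrogen, N7: a vinyl group, a methyl group and a hydroxy group. C4 is the vinyl carbon bonded to N7, and it bears one hydrogen and a double bond to a methylene end. `N[CH:8]=[O:9]` is formamide: C8 bears one hydrogen and an amino group, and O9 is double-bonded to C8. Both molecules are neutral as drawn, with no ring in either. The step as a whole is `C=[CH:4][N:7](C)O.N[CH:8]=[O:9]>>C=[CH:4][O:9][C@H:8](N)[N:7](C)O`. By its class are meant the steps of two public data sets, computed anew, that share its pattern of bonds formed, broken and changed in order between the same elements.

Four atoms do the work, N7 and C4 from the vinyl compound and C8 and O9 from formamide. Two bonds form: N7-C8 and C4-O9. One bond breaks: N7-C4, the link that held the vinyl group on nitrogen. C8-O9 drops to a single bond. At the saddle point the reacting atoms form a ring of four atoms, running N7, C8, O9, C4 and back to N7. Two molecules go in and one comes out, with the vinyl group now on oxygen. In the product O9 is an ether oxygen joining C4 and C8, and C4 keeps its hydrogen and its double bond to the methylene end. C8 now bears four different groups, its hydrogen, the amino group, O9 and N7, and it is drawn as a stereocentre. N7 bears C8 in place of C4, alongside its methyl and hydroxy groups. No hydrogen changes atoms in this step, and no bond at the amino nitrogen changes.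

Counted from the separated molecules: electronic energies, gas phase, geometries from B3LYP-D3(BJ)/def2-SVP throughout. -5.6 kcal/mol: by so much this step's barrier moves from B3LYP/def2-SVP, 56.4 kcal/mol, to B3LYP-D3(BJ)/def2-SVP, 50.8 kcal/mol. That move has a median of -5.4 kcal/mol in its class (121 steps computed alike) and runs from -7.3 kcal/mol to -4.1 kcal/mol in eight of ten: this step lies inside that span. In eight of ten or more of these steps the class's median, added to the barrier at B3LYP/def2-SVP, gave the barrier at B3LYP-D3(BJ)/def2-SVP to within 1.9 kcal/mol: on a next step of the class computed alike allow for that much. For this step too the sum came within the allowance: 51.0 kcal/mol, 0.2 kcal/mol from its barrier at B3LYP-D3(BJ)/def2-SVP; with nothing added the two barriers lie 5.6 kcal/mol apart; this step is itself among the 121 steps counted.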